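Student: How do I follow this cycloaddition from the two partners to the ring, and what am I meant to watch on the way?

Start with the structures as drawn. The first partner is `C=CC[N+:2](=[CH2:7])[O-:1]`. Its nitrogen N2 carries a formal positive charge and three neighbours: an allyl group, the oxygen O1 with its formal negative charge, and the methylene carbon C7, to which it is drawn with a double bond. The other partner is `C[Se][CH:5]=[CH2:9]`, a vinyl group whose inner carbon C5 bears a methylselanyl group, while C9 is the free methylene end. The product is `C=CC[N:2]1[CH2:7][CH2:9][C@H:5]([Se]C)[O:1]1`, a saturated ring of five atoms in which nitrogen and oxygen are neighbours, the allyl group still sits on nitrogen, and the selenium group stands on the carbon next to oxygen.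

Comparing the two sides tells you which bonds must change. C7-C9 forms, and O1-C5 forms. C7-N2 drops to a single bond, and C9-C5 drops to a single bond. The allyl double bond is drawn the same on both sides and takes no part. At the transition state the reacting atoms O1, N2, C7, C9 and C5 form a ring of five atoms, and the arrangement is endo.

That leaves the open questions. Where do the atoms stand at the start of the stretch in which the bonds change? How high is the top, and where on that stretch does it lie? Where does each new bond reach the midpoint of its change? Does the path have any stop on the way?

Two conventions come in here: bond orders are Wiberg bond orders in the IAO basis, and unless something else is named, an energy here is an electronic energy at B3LYP-D3(BJ)/def2-SVP in the gas phase, and a barrier is counted from the complex of the two partners.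

Look at the two contacts between the partners, carbon to carbon and oxygen to carbon, near the reactant end: at 1% of the stretch of the path in which the bonds change the electronic energy at B3LYP-D3(BJ)/def2-SVP in the gas phase is 4.8 kcal/mol above the complex of the two partners, with C7-C9 at 2.74 Å (bond order 0.06), O1-C5 at 2.65 Å (0.05).

Next, the top. In the calculation, the transition state lies at 47% of the stretch of the path in which the bonds change, and judged by how far the bond changes have come, the transition state is early. The climb to it is a barrier in electronic energy above the complex of the two partners at B3LYP-D3(BJ)/def2-SVP in the gas phase that comes to 14.1 kcal/mol. On the same geometries a second treatment gives a barrier in electronic energy above the complex of the two partners at ωB97M-V/def2-TZVP//B3LYP-D3(BJ)/def2-SVP in the gas phase that comes to 18.5 kcal/mol.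

Now the question of the two new bonds, each taken on its own. For the carbon-carbon contact, C7-C9 reaches half of its change at 49% of the stretch of the path in which the bonds change. For the oxygen-carbon contact, O1-C5 reaches half of its change at 63% of that stretch. As for a stop on the way, the path runs in one stage.

Finally, move past the top toward the product and look again at the same two distances and their bond orders, now with the ring closing: at 74% of the stretch of the path in which the bonds change the electronic energy at B3LYP-D3(BJ)/def2-SVP in the gas phase is 2.0 kcal/mol above the complex of the two partners, with C7-C9 at 1.69 Å (bond order 0.86), O1-C5 at 1.96 Å (0.60).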